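As drawn, `c1cc(/[CH:9]=[CH:3]\[O:6][CH2:2][CH:5]=[CH2:4])ccn1` is an allyl vinyl ether. O6 joins the vinyl carbon C3 to the allyl methylene C2. The other vinyl carbon, C9, carries a pyridyl ring, joined at the ring carbon opposite the nitrogen, and the alkene C9-C3 is drawn cis. The allyl part, C2, C5 and C4, bears only hydrogen. On the way to `c1cc([C@@H:9]([CH2:4][CH:5]=[CH2:2])[CH:3]=[O:6])ccn1`, C9-C4 forms and O6-C2 breaks. C3-O6 rises to a double bond, as does C2-C5, while C9-C3 drops to a single bond and C5-C4 does likewise. C9 becomes a stereocentre that bears the ring, the aldehyde group and the allyl chain. At the transition state the reacting atoms form a ring of six atoms, in a boat shape.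

From the structures alone, the forecaster reasoned that a boat would cost more than a chair arrangement of the same atoms. It reasoned that the pyridyl ring on C9 could stabilise charge developing there, and that this should bring the barrier somewhat below that of an unsubstituted ether. The forecaster expected no extra penalty from the unsubstituted allyl part. For the reaction energy, the forecaster argued that turning an enol ether into an aldehyde should release energy, and that the new carbon-carbon bond would outweigh the carbon-oxygen bond given up. It thought that the lost conjugation between ring and alkene would offset a part of this.

A convention is needed for the energies: the level is ωB97M-V/def2-TZVP//B3LYP-D3(BJ)/def2-SVP in the gas phase and the energies are given in electronic energy, unless something else is named; a barrier is counted from the reactant at its lowest located minimum. For this saddle point the calculation gives a 35.6 kcal/mol barrier in electronic energy above the reactant at its lowest located minimum at ωB97M-V/def2-TZVP//B3LYP-D3(BJ)/def2-SVP in the gas phase. On the height of the step, the blind forecast of 32.0 kcal/mol for the barrier in electronic energy above the reactant at its lowest located minimum at ωB97M-V/def2-TZVP//B3LYP-D3(BJ)/def2-SVP in the gas phase lies 3.6 kcal/mol under the calculated value. Between the two sides the computed result is a reaction energy in electronic energy between the separate, relaxed molecules of the two sides at ωB97M-V/def2-TZVP//B3LYP-D3(BJ)/def2-SVP in the gas phase that comes to -15.6 kcal/mol. The blind forecast of -18.0 kcal/mol for the reaction energy in electronic energy between the separate, relaxed molecules of the two sides at ωB97M-V/def2-TZVP//B3LYP-D3(BJ)/def2-SVP in the gas phase lies 2.4 kcal/mol under the calculated value.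

The starting point of the count can be chosen differently. The same saddle point then has a 32.1 kcal/mol barrier in electronic energy above the minimum at the reactant end of the path at ωB97M-V/def2-TZVP//B3LYP-D3(BJ)/def2-SVP in the gas phase.

The level of theory is the remaining choice: on the geometries optimised at B3LYP-D3(BJ)/def2-SVP, the saddle point's and those of the minima on both sides, the barrier in electronic energy above the reactant at its lowest located minimum in the gas phase comes to 28.9 kcal/mol at B3LYP-D3(BJ)/def2-SVP, 36.9 kcal/mol at M06-2X/def2-TZVP, 33.0 kcal/mol at PBE0-D3(BJ)/def2-SVP, 36.5 kcal/mol at ωB97X-D/def2-SVP and 35.6 kcal/mol at ωB97M-V/def2-TZVP. Against the geometry's own level each shift can be stated separately. For the hybrid with the same basis, set against B3LYP-D3(BJ)/def2-SVP, PBE0-D3(BJ)/def2-SVP//B3LYP-D3(BJ)/def2-SVP raises the barrier, counted from the reactant at its lowest located minimum, by 4.2 kcal/mol, both in electronic energy in the gas phase. Next, set against B3LYP-D3(BJ)/def2-SVP, ωB97X-D/def2-SVP//B3LYP-D3(BJ)/def2-SVP raises the barrier, counted from the reactant at its lowest located minimum, by 7.6 kcal/mol, both in electronic energy in the gas phase. Finally, set against B3LYP-D3(BJ)/def2-SVP, M06-2X/def2-TZVP//B3LYP-D3(BJ)/def2-SVP raises the barrier, counted from the reactant at its lowest located minimum, by 8.0 kcal/mol, both in electronic energy in the gas phase.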